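At the reactant end of the path stand two separate molecules, the two on the left of this scheme: `CC[C:4](C)=[N+:8]=[N-:5].C[C:1]#[C:7]c1cccnc1>>CC[C@@:4]1(C)[N:8]=[N:5][C:7](c2cccnc2)=[C:1]1C`.

As drawn, from left to right, this step is a 1,3-dipolar cycloaddition of a diazo compound to an alkyne.

In the diazo compound C4 carries a methyl group and an ethyl group and is doubly bonded to N8, which bears the positive formal charge; N8 is doubly bonded in turn to N5, which bears the negative one. In the alkyne C1 carries a methyl group, C7 carries a pyridine ring, and a triple bond joins C1 to C7. No bond links the two molecules yet.

Two bonds form, C4-C1 and N5-C7, and they close a ring. C4-N8 drops to a single bond, and C1-C7 drops to a double bond. On the right of the scheme the five-membered ring runs C4, N8, N5, C7, C1 and back to C4, with a double bond between N8 and N5 and another between C7 and C1. C4 is now a ring carbon with four different neighbours: the methyl group, the ethyl group, N8 and C1. The formal charges are gone. The pyridine ring stays on C7, and none of its atoms carries a label.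

Now to the path itself, from the reactant end to the product end. Throughout, the level is B3LYP-D3(BJ)/def2-SVP in the gas phase, the energies are given in electronic energy and a barrier is counted from the complex of the two partners, unless something else is named. By bond order is meant the Wiberg bond order in the IAO basis.

The pairs to watch are C4 with C1 and N5 with C7, the atoms of the two new bonds: at 25% of the stretch of the path in which the bonds change, the electronic energy at B3LYP-D3(BJ)/def2-SVP in the gas phase is 16.9 kcal/mol above the complex of the two partners, with C4-C1 at 2.37 Å (bond order 0.21), N5-C7 at 2.42 Å (0.17).

Where does the transition state lie? The transition state is reached at 31% of the stretch of the path in which the bonds change.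

How does that place count, as early or late? Early or late is judged here by the bond orders: on average the two forming bonds have come 24% of their way at the transition state (early under 40%, late over 60%), which makes it early; the place on the way, in per cent of the stretch, is a second measure.

How high does it stand? The calculation gives a barrier that comes to 17.3 kcal/mol in electronic energy above the complex of the two partners at B3LYP-D3(BJ)/def2-SVP in the gas phase. Beside it stands a barrier that comes to 18.6 kcal/mol in electronic energy above the complex of the two partners at ωB97M-V/def2-TZVP//B3LYP-D3(BJ)/def2-SVP in the gas phase.

The path has a single stage.

Which energy and which distances does the path show at C4-C1 and N5-C7 beyond the transition state? At 52% of the stretch of the path in which the bonds change, the electronic energy at B3LYP-D3(BJ)/def2-SVP in the gas phase is 10.2 kcal/mol above the complex of the two partners, with C4-C1 at 2.02 Å (bond order 0.60), N5-C7 at 2.14 Å (0.47).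

The point at 52% of that stretch is not the path's end: its energy stands 59.4 kcal/mol above the minimum at the product end of the path. For the whole path the calculation finds a reaction energy that comes to -49.2 kcal/mol in electronic energy between the minima at the two ends of the path at B3LYP-D3(BJ)/def2-SVP in the gas phase.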